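`C[C:9](C)=[CH2:7].FC(F)(F)[C:2](=[O:10])[O:4][OH:1]`

Two methyl groups on C9, two hydrogens on C7 and a trifluoromethyl group on C2: that is what you can read off the reacting atoms in `C[C:9](C)=[CH2:7].FC(F)(F)[C:2](=[O:10])[O:4][OH:1]>>C[C:9]1(C)[CH2:7][O:1]1.FC(F)(F)[C:2]([OH:10])=[O:4]`. The step drawn here, read from left to right, is an epoxidation of an alkene by a peracid (the Prilezhaev reaction).

What is the alkene here? You have `[CH2:7]=[C:9](C)C`, with the double bond C7-C9 joining a methylene end to a carbon that bears the two methyl groups and no hydrogen. And the peracid? You have `[O:10]=[C:2]([O:4][OH:1])C(F)(F)F`, trifluoroperacetic acid. Its carbon C2 holds the trifluoromethyl group, a double bond to O10 and a single bond to O4. O4 is joined to O1, and O1 bears H1, so a chain of two oxygens runs from C2 out to the hydrogen. No bond inside the methyl groups or the trifluoromethyl group changes.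

Which atom passes from one molecule to the other? Follow O1: it leaves the peracid and ends up bound to both alkene carbons. Which bonds are lost? You lose two: O1-O4 breaks and O1-H1 breaks. Which are new? You can count three: C7-O1 forms, C9-O1 forms and H1-O10 forms. Three further bonds change their order: C7-C9 drops to a single bond, O4-C2 rises to a double bond and C2-O10 drops to a single bond.

What do you have at the end? The new ring in `C[C:9]1(C)[CH2:7][O:1]1` holds three atoms, C7, C9 and O1. The other product, `[O:4]=[C:2]([OH:10])C(F)(F)F`, is trifluoroacetic acid, with O4 as its carbonyl oxygen and O10 as its hydroxyl oxygen.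

Barriers from the separated molecules, in electronic energy, in the gas phase, on geometries optimised at B3LYP-D3(BJ)/def2-SVP. From B3LYP-D3(BJ)/def2-SVP to B3LYP-D3(BJ)/def2-TZVP this step's barrier goes from 4.7 kcal/mol to 5.3 kcal/mol: by +0.6 kcal/mol. Its class, 176 steps computed alike, has a median of +1.9 kcal/mol for that change, with eight of ten from +0.8 kcal/mol to +3.0 kcal/mol: this step lies under the lower end of that span. A next step of this class computed alike: its barrier at B3LYP-D3(BJ)/def2-SVP plus the class's median, give or take 1.1 kcal/mol, is what to expect at B3LYP-D3(BJ)/def2-TZVP: it held in eight of ten or more of these steps. For this step the sum did not come within the allowance: 6.6 kcal/mol, 1.3 kcal/mol from its barrier at B3LYP-D3(BJ)/def2-TZVP; taken as it is, the barrier at B3LYP-D3(BJ)/def2-SVP misses that at B3LYP-D3(BJ)/def2-TZVP by 0.6 kcal/mol; this step is one of the 176 steps counted.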